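The bonds that have to be made and broken can be read from the reaction as drawn: `C[C:4](=[O:2])[C:3](c1ccccn1)=[C:10]=[O:8].C1C[C:9](=[O:5])C1>>C[C:4]1=[C:3](c2ccccn2)[C:10](=[O:8])[O:5][C:9]2(CCC2)[O:2]1`. As drawn, from left to right, this step is a [4+2] cycloaddition of an alpha-oxoketene with a carbonyl compound to a 1,3-dioxin-4-one. The alpha-oxoketene contains a cumulated unit in which C3 is doubly bonded to C10 and C10 is doubly bonded to O8. C3 also bears a pyridine ring, attached through the ring carbon next to the nitrogen, and C4, the carbonyl carbon of an acetyl group. C4 carries a methyl group and a double bond to O2. The atoms O2, C4, C3 and C10 make up the four-atom chain that the alpha-oxoketene contributes. Its partner is cyclobutanone, a four-membered carbon ring whose carbonyl carbon C9 is doubly bonded to O5 and flanked by two ring methylene groups. Two bonds form: O2-C9 joins the acetyl oxygen to the ketone carbon, and C10-O5 joins the ketene carbon to the ketone oxygen. No bond breaks. C9-O5 drops to a single bond, as do O2-C4 and C3-C10, while C4-C3 rises to a double bond. The new six-membered ring contains two oxygen atoms, O2 and O5, both bonded to C9. C4 retains the methyl group, C3 retains the pyridine ring, and C10 is now a ring carbonyl carbon bearing O8. C9 is the spiro centre shared with the cyclobutane ring. Barriers from the separated molecules, in electronic energy, in the gas phase, on geometries optimised at B3LYP-D3(BJ)/def2-SVP. This step's barrier reads 3.5 kcal/mol at B3LYP-D3(BJ)/def2-SVP and 7.7 kcal/mol at B3LYP-D3(BJ)/def2-TZVP, a move by +4.2 kcal/mol. The class's own record, 56 steps computed alike: a median move of +4.4 kcal/mol, eight of ten from +3.5 kcal/mol to +5.3 kcal/mol: this step lies inside that span. The barrier at B3LYP-D3(BJ)/def2-SVP with the class's median added came within 0.9 kcal/mol of the barrier at B3LYP-D3(BJ)/def2-TZVP in eight of ten or more of these steps: allow for as much on a next step of the class. This step's own sum, 7.9 kcal/mol, misses its barrier at B3LYP-D3(BJ)/def2-TZVP by 0.2 kcal/mol: within the allowance; taken as it is, the barrier at B3LYP-D3(BJ)/def2-SVP misses that at B3LYP-D3(BJ)/def2-TZVP by 4.2 kcal/mol; this step is one of the 56 steps counted.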